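`O=C[C:6]#[N+:9][S-:1].CO[C:2]1=[CH:8]CCCC1=O`

The two bonds you have to make here are C6-C8 and S1-C2, and you can find both in the reaction as drawn: `O=C[C:6]#[N+:9][S-:1].CO[C:2]1=[CH:8]CCCC1=O>>CO[C@:2]12C(=O)CCC[C@H:8]1[C:6](C=O)=[N:9][S:1]2`. As drawn, from left to right, this step is a 1,3-dipolar cycloaddition of a nitrile sulfide to an alkene.

Read the left side with me. In the first reactant, C6 carries the aldehyde group and is triple-bonded to N9, which bears the formal plus charge; N9 is joined to S1, which bears the formal minus charge. The second reactant is a six-membered ring that holds a ketone. In that ring, C2 and C8 are the two ends of the carbon-carbon double bond. C2 carries the methoxy group and is joined to the ketone carbon, and C8 carries one hydrogen.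

Now the right side. A new five-membered ring stands fused to the six-membered one. Walk round it yourself: S1, C2, C8, C6, N9, and back to S1. C2 now holds both the methoxy group and S1, and C8 holds C6 and its hydrogen. No bond is drawn as breaking. C8-C2 drops to a single bond, and C6-N9 is drawn triple on the left and double on the right. The aldehyde and the ketone are drawn alike on both sides.

All of that you can read from the drawing. What you cannot read from it is how high the climb is, where its top lies, and in what order the new bonds arrive. For what comes now, the level is B3LYP-D3(BJ)/def2-SVP in the gas phase and the energies are given in electronic energy, unless something else is named; a barrier is counted from the complex of the two partners. The bond orders are of Wiberg's kind, in the IAO basis and the charges are IAO charges.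

Keep your eye on C6-C8 and S1-C2. 2% into the stretch of the path in which the bonds change, the electronic energy at B3LYP-D3(BJ)/def2-SVP in the gas phase stands at 2.3 kcal/mol above the complex of the two partners; C6-C8 is 2.51 Å long (bond order 0.09), S1-C2 is 3.36 Å long (0.03).

Where does the transition state lie? The transition state lies at 13% of the stretch of the path in which the bonds change. Judged by how far the bond changes have come, the transition state is early.

How high is it? The climb comes out as a 3.2 kcal/mol barrier in electronic energy above the complex of the two partners at B3LYP-D3(BJ)/def2-SVP in the gas phase. Beside it stands a 6.9 kcal/mol barrier in electronic energy above the complex of the two partners at ωB97M-V/def2-TZVP//B3LYP-D3(BJ)/def2-SVP in the gas phase.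

Look again at C6-C8 and S1-C2. 26% into the stretch of the path in which the bonds change, the electronic energy at B3LYP-D3(BJ)/def2-SVP in the gas phase stands at 0.7 kcal/mol above the complex of the two partners; C6-C8 is 1.98 Å long (bond order 0.49), S1-C2 is 3.18 Å long (0.16). The point at 26% of that stretch is not the path's end: its energy stands 39.1 kcal/mol above the minimum at the product end of the path. The calculation gives a reaction energy in electronic energy between the minima at the two ends of the path at B3LYP-D3(BJ)/def2-SVP in the gas phase that comes to -38.4 kcal/mol.

Do the two bonds change together or one after the other? Along the path C6-C8 changes before S1-C2. Along the path the bonds change in one stage. C6-C8 reaches half of its change at 26% of the stretch of the path in which the bonds change, and S1-C2 reaches half of its change at 67% of that stretch. For steps of this kind the more reliable ωB97M-V/def2-TZVP puts the reaction energy about 10 kcal/mol lower than B3LYP-D3(BJ)/def2-SVP does, which would make it about -48 kcal/mol for this step.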